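`CC(C)(C)/[CH:6]=[O+:4]/[BH-:7](C)C`

A tert-butyl group sits on C6, and C6 also carries one hydrogen atom and a double bond to O4. O4 carries a formal positive charge and has B7 as its second neighbour. B7 carries a formal negative charge, two methyl groups and H7. H7 and C6 are linked through B7 and O4. The whole change is written `CC(C)(C)/[CH:6]=[O+:4]/[BH-:7](C)C>>CC(C)(C)[CH2:6][O:4][B:7](C)C`. As drawn, from left to right, this step is a hydride shift from boron to carbon in the Lewis adduct of a borane and a carbonyl compound.

On the right of the arrow, C6 bears the tert-butyl group, two hydrogen atoms, one of them the former H7, and O4. O4 links C6 to B7. B7 has four neighbours on the left, namely O4, H7 and the carbon atoms of two methyl groups; on the right it has three. Both formal charges are gone. The tert-butyl group and the two methyl groups appear on both sides of the arrow unchanged. H7-C6 forms and B7-H7 breaks. In the drawing, C6-O4 drops to a single bond.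

What the drawing leaves open is the height of the path and the place of its summit. Two conventions come in here. What follows is electronic energy at B3LYP-D3(BJ)/def2-SVP in the gas phase wherever nothing else is named, with each barrier counted from the minimum at the reactant end of the path. Bond orders are Wiberg bond orders in the IAO basis and charges are IAO charges.

The atoms to watch are H7 and its two partners, B7 and C6. 1% into the stretch of the path in which the bonds change, the electronic energy at B3LYP-D3(BJ)/def2-SVP in the gas phase stands at 11.7 kcal/mol above the minimum at the reactant end of the path; H7-C6 is 2.14 Å long (bond order 0.04), B7-H7 is 1.24 Å long (0.88).

Somewhere on this path an energy maximum separates the two ends. Where does the transition state lie? The transition state lies at 20% of the stretch of the path in which the bonds change.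

The next matter is the height of that saddle point. How high does it stand? In the calculation the climb comes to a barrier of 12.7 kcal/mol in electronic energy above the minimum at the reactant end of the path at B3LYP-D3(BJ)/def2-SVP in the gas phase. Beside it stands a barrier of 11.9 kcal/mol in electronic energy above the minimum at the reactant end of the path at ωB97M-V/def2-TZVP//B3LYP-D3(BJ)/def2-SVP in the gas phase.

The bond orders of H7-C6 and B7-H7 allow a second look at the saddle point. What share of their change have these two bonds made there? The two forming and breaking bonds have made 13% of their change in bond order at the transition state, on average: by that measure (under 40% early, over 60% late) it is early; where it lies on the way, in per cent of the stretch, is another measure.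

The path runs in one stage. Back to H7 and to the bonds it makes with B7 and C6. 52% into the stretch of the path in which the bonds change, the electronic energy at B3LYP-D3(BJ)/def2-SVP in the gas phase stands at 2.9 kcal/mol above the minimum at the reactant end of the path; H7-C6 is 1.39 Å long (bond order 0.49), B7-H7 is 1.43 Å long (0.39).

The point at 52% of that stretch is not the path's end: its energy stands 47.2 kcal/mol above the minimum at the product end of the path. The calculation gives a -44.3 kcal/mol reaction energy in electronic energy between the minima at the two ends of the path at B3LYP-D3(BJ)/def2-SVP in the gas phase.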